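`N#Cc1cccc([C@@H:2]([CH3:8])[O:6][CH:5]=[O:4])c1`

In this formate ester, C2 bears a benzene ring with a cyano group in the meta position, and the methyl group C8 stands next to it on C2. The reaction as drawn is `N#Cc1cccc([C@@H:2]([CH3:8])[O:6][CH:5]=[O:4])c1>>N#Cc1cccc([CH:2]=[CH2:8])c1.[O:6]=[CH:5][OH:4]`. The step drawn here, read from left to right, is an ester pyrolysis (syn elimination of an acid from a carboxylic or carbonic ester). The reactant `[CH3:8][C@@H:2]([O:6][CH:5]=[O:4])c1cccc(C#N)c1` has a stereocentre at C2, which bears four different substituents: one hydrogen, the methyl carbon C8, the ester oxygen O6 and the ring. C8 carries three hydrogens, and H8 is one of them. O6 links C2 to the formyl carbon C5, which bears one hydrogen and the doubly bonded oxygen O4. No bond of the ring or the cyano group stands among those that change. Two bonds break in the step: H8-C8 and C2-O6. One bond forms: H8-O4, which joins H8 to the carbonyl oxygen of the ester. At the saddle point the reacting atoms H8, C8, C2, O6, C5 and O4 form a ring of six atoms. C8-C2 rises to a double bond, giving a vinyl group on the ring in `[CH2:8]=[CH:2]c1cccc(C#N)c1`, where C2 keeps one hydrogen and C8 is a methylene end. O6-C5 rises to a double bond and C5-O4 drops to a single bond, giving formic acid `[O:6]=[CH:5][OH:4]`, in which O6 is the carbonyl oxygen and O4 bears the former H8. Barriers from the reactant at its lowest located minimum, in electronic energy, in the gas phase, on geometries optimised at B3LYP-D3(BJ)/def2-SVP. This step's barrier reads 44.8 kcal/mol at B3LYP/def2-SVP and 44.4 kcal/mol at B3LYP-D3(BJ)/def2-SVP, a move by -0.4 kcal/mol. That move has a median of -0.2 kcal/mol in its class (95 steps computed alike) and runs from -1.1 kcal/mol to +0.7 kcal/mol in eight of ten: this step lies inside that span. Between B3LYP/def2-SVP and B3LYP-D3(BJ)/def2-SVP the class's median move is small, -0.2 kcal/mol: on a next step of this class computed alike it is the allowance that counts: 0.9 kcal/mol around the barrier at B3LYP/def2-SVP with the median added, as in eight of ten or more of these steps. For this step too the sum came within the allowance: 44.6 kcal/mol, 0.2 kcal/mol from its barrier at B3LYP-D3(BJ)/def2-SVP; with nothing added the two barriers lie 0.4 kcal/mol apart; this step is one of the 95 steps counted.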